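`CC(=O)N(C)c1ccccc1[C:2]1=[CH:9][C:4](=[O:10])[C:6](=[O:7])[O:5]1`

The reactant holds a five-membered ring with one oxygen atom in it. C2 carries an aryl group, and the ortho position of that aryl group bears an amide nitrogen with a methyl and an acetyl group. C2 is also bonded to the ring oxygen O5 and doubly bonded to C9, which carries the only ring hydrogen. C9 is joined to C4, a ketone carbon with O10, and C4 is joined to C6, another carbonyl carbon with O7, which closes the ring to O5. The reaction as drawn is `CC(=O)N(C)c1ccccc1[C:2]1=[CH:9][C:4](=[O:10])[C:6](=[O:7])[O:5]1>>CC(=O)N(C)c1ccccc1[C:2]([CH:9]=[C:4]=[O:10])=[O:5].[C-:6]#[O+:7]`. As drawn, from left to right, this step is a loss of carbon monoxide from a furan-2,3-dione to an alpha-oxoketene. Two bonds break, O5-C6 and C6-C4, and C6 leaves with O7. On the organic fragment, O5-C2 rises to a double bond, C4-C9 rises to a double bond, and C9-C2 drops to a single bond.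

The forecaster reasoned that the adjacent carbonyl groups would repel each other and weaken C6-C4. It reasoned that stretching O5-C6 should send electrons smoothly into the new carbonyl at C2. The forecaster argued that the strong triple bond of carbon monoxide would repay much of the cost of breaking two bonds. These features should make the step accessible, and the barrier should lie in the range of other dione rings that lose carbon monoxide. The forecaster judged that the reactive ketene would still leave the step uphill in electronic energy.

How high does the step climb? Here barriers are counted from the reactant at its lowest located minimum; unless something else is named they are given in electronic energy, in the gas phase, at ωB97M-V/def2-TZVP//B3LYP-D3(BJ)/def2-SVP. The calculation gives a 27.7 kcal/mol barrier in electronic energy above the reactant at its lowest located minimum at ωB97M-V/def2-TZVP//B3LYP-D3(BJ)/def2-SVP in the gas phase. The blind forecast of 33.0 kcal/mol for the barrier in electronic energy above the reactant at its lowest located minimum at ωB97M-V/def2-TZVP//B3LYP-D3(BJ)/def2-SVP in the gas phase was 5.3 kcal/mol too high.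

The first correction is the vibrational zero point, and with it the step has a 24.9 kcal/mol barrier in electronic energy with zero-point energy above the reactant at its lowest located minimum at ωB97M-V/def2-TZVP//B3LYP-D3(BJ)/def2-SVP in the gas phase. The enthalpy of activation is the heat content of the saddle point relative to the reactant: the electronic energy with the zero-point and thermal energies and the pressure-volume term included. Next in line is enthalpy, where the step shows a 25.6 kcal/mol barrier in enthalpy above the reactant at its lowest located minimum at ωB97M-V/def2-TZVP//B3LYP-D3(BJ)/def2-SVP in the gas phase. The harmonic treatment of the vibrations yields a 23.8 kcal/mol barrier in free energy (harmonic, 1 atm) above the reactant at its lowest located minimum at ωB97M-V/def2-TZVP//B3LYP-D3(BJ)/def2-SVP in the gas phase. On changing the standard state, the harmonic treatment stands at a 23.8 kcal/mol barrier in free energy (harmonic, 1 M) above the reactant at its lowest located minimum at ωB97M-V/def2-TZVP//B3LYP-D3(BJ)/def2-SVP in the gas phase. Treating the low modes after Grimme, the calculation arrives at a 24.1 kcal/mol barrier in free energy (low modes after Grimme, 1 atm) above the reactant at its lowest located minimum at ωB97M-V/def2-TZVP//B3LYP-D3(BJ)/def2-SVP in the gas phase. The same treatment in the other standard state yields a 24.1 kcal/mol barrier in free energy (low modes after Grimme, 1 M) above the reactant at its lowest located minimum at ωB97M-V/def2-TZVP//B3LYP-D3(BJ)/def2-SVP in the gas phase.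

The count can also begin elsewhere, and from the end of the path the step has a 27.7 kcal/mol barrier in electronic energy above the minimum at the reactant end of the path at ωB97M-V/def2-TZVP//B3LYP-D3(BJ)/def2-SVP in the gas phase.

What does the step cost once carbon monoxide has left? The path shows a reaction energy of 11.1 kcal/mol in electronic energy between the minima at the two ends of the path at ωB97M-V/def2-TZVP//B3LYP-D3(BJ)/def2-SVP in the gas phase. The geometry method has a reaction energy of 17.7 kcal/mol in electronic energy between the minima at the two ends of the path at B3LYP-D3(BJ)/def2-SVP in the gas phase. The separated products show a reaction energy of 13.4 kcal/mol in electronic energy between the separate, relaxed molecules of the two sides at ωB97M-V/def2-TZVP//B3LYP-D3(BJ)/def2-SVP in the gas phase. The blind forecast of 8.0 kcal/mol for the reaction energy in electronic energy between the separate, relaxed molecules of the two sides at ωB97M-V/def2-TZVP//B3LYP-D3(BJ)/def2-SVP in the gas phase was 5.4 kcal/mol too low.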